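Start with the groups at the reacting atoms, as drawn in `[CH2:4]=[O+:6][O-:1].C[C:8](c1ccc(F)cc1)=[CH2:9]>>C[C@:8]1(c2ccc(F)cc2)[O:1][O:6][CH2:4][CH2:9]1`: C8 carries a methyl group and a fluorophenyl ring, with the fluorine para to C8, and C9 is the unsubstituted methylene end of the alkene; C4, the carbon end of the dipole, is a methylene as well. The step drawn here, read from left to right, is a 1,3-dipolar cycloaddition of a carbonyl oxide to an alkene.

Two molecules stand on the left. One is the parent carbonyl oxide, a three-atom chain of C4, O6 and O1, with a double bond from C4 to O6, a formal positive charge on O6 and a formal negative charge on O1. The other is a propene bearing the fluorophenyl ring, with its double bond between C8 and C9. One molecule stands on the right: a saturated five-membered ring of three carbons and two adjacent oxygens, a cyclic peroxide. Two bonds are new: C4-C9 forms between the two methylene ends, and O1-C8 forms between the terminal oxygen and the substituted alkene carbon. C4-O6 drops to a single bond, and C9-C8 drops to a single bond. The formal charges on O6 and O1 are gone. C8 is now a stereocentre, drawn with one configuration.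

The geometries, the harmonic frequencies and the energies all come from one level, B3LYP-D3(BJ)/def2-SVP in the gas phase; in this class two molecules become one; for both reaction energies the reactant side's energy is taken off the product side's: a difference between the separate, relaxed molecules of the two sides; free energies are for ideal gases at 298.15 K, each species at 1 atm. The electronic reaction energy of this step, -67.7 kcal/mol, becomes -49.9 kcal/mol in free energy: the correction amounts to +17.8 kcal/mol. +14.3 kcal/mol is the entropy term by itself: two freely moving molecules have become one, which trades translation and rotation for vibration; beside the entropy term stands +3.5 kcal/mol of zero-point energy and thermal enthalpy. Across all classes, over 22,021 computed steps in which two molecules become one (none larger than 28 non-hydrogen atoms), the middle one of the corrections is +18.1 kcal/mol; four in five stay between +16.1 kcal/mol and +19.7 kcal/mol; for a similar step of a class not counted here: add 18.1 kcal/mol to its electronic reaction energy; margin 2.0 kcal/mol. That count is mostly of cycloadditions, though, and a whole class of any kind can lie outside its margin, often at about 15 kcal/mol. +17.9 kcal/mol is the median correction of 241 counted steps of this one class; four in five of them lie from +17.2 kcal/mol to +18.6 kcal/mol; this step's own correction lies inside that range. Knowing the class sharpens the estimate: add 17.9 kcal/mol to the electronic reaction energy of a further step to reach the one in free energy, margin 0.7 kcal/mol, as far as that range reaches from the median; a margin here is on the correction alone, not on the reaction energy's own accuracy. Worked on this step, the rule by the count of molecules gives -49.6 kcal/mol; computed: -49.9 kcal/mol; 0.3 kcal/mol apart, inside the count's margin of 2.0 kcal/mol. By the class's median, -67.7 kcal/mol plus 17.9 kcal/mol, the estimate for this step is -49.8 kcal/mol: a gap of 0.1 kcal/mol to the computed -49.9 kcal/mol, inside the class's margin of 0.7 kcal/mol; of the two the class's rule lands nearer.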